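When these two molecules meet, which of the two new bonds gets going first? Let us put the step on the board: `[CH:4]#[N+:1][NH-:2].CC/[CH:8]=[N:5]/c1ccccc1>>CC[C@H:8]1[NH:2][N:1]=[CH:4][N:5]1c1ccccc1`. As drawn, from left to right, this step is a 1,3-dipolar cycloaddition of a nitrile imine to an imine. Partner A is `[CH:4]#[N+:1][NH-:2]`, which bears N1, N2 and C4, and partner B is `CC/[CH:8]=[N:5]/c1ccccc1`, which bears N5 and C8.

Now we read the drawing. C4-N5 forms, N2-C8 forms, and the product carries a five-membered ring. N5-C8 drops to a single bond, and N1-C4 drops from a triple to a double bond. C4 bears one hydrogen and N2 bears one hydrogen, while C8 bears an ethyl group and a hydrogen, and N5 bears the phenyl ring. We take two questions to the saddle point: how long is each new contact there, and how far has each bond come?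

The optimised structure, with a single imaginary frequency of 336i cm-1, has 2.02 Å for C4-N5 and 2.51 Å for N2-C8 at the transition state. For scale, the path ends with C4-N5 at 1.40 Å at the product end of the path and N2-C8 at 1.48 Å. To follow the electrons, we turn to bond orders. The charges are IAO charges and the bond orders are of Wiberg's kind, in the IAO basis, at B3LYP-D3(BJ)/def2-SVP. The bond order of C4-N5 at the transition state, 0.35, is larger than that of N2-C8, 0.14. C4-N5 stands at 32% of its change in bond order at the transition state, while N2-C8 stands at 14% of its change in bond order. And the drawn double bond of partner B? It shows a bond order of 1.69 for N5-C8.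

How does the imaginary mode divide the stretching? C4-N5 makes up 84% of the stretching of the two forming bonds in the imaginary mode. Along the path C4-N5 changes before N2-C8. Is there a stop along the way? Along the path the bonds change in one stage, and this is an early transition state.

Which partner hands over electrons? Partner B has given up 0.13 e of charge at the transition state, and partner A has taken up 0.13 e of charge at the transition state. Do the frontier orbitals single out a direction? The gap from the HOMO of partner A to the LUMO of partner B at B3LYP-D3(BJ)/def2-SVP, 5.6 eV, and the gap from the HOMO of partner B to the LUMO of partner A at B3LYP-D3(BJ)/def2-SVP, 5.5 eV, are about the same.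

What does it cost to bend each partner into shape? For the energies we now turn to, unless something else is named, an energy here is an electronic energy at ωB97M-V/def2-TZVP on geometries from B3LYP-D3(BJ)/def2-SVP in the gas phase and a barrier is counted from the complex of the two partners. In the calculation, the electronic distortion energy of partner B at B3LYP-D3(BJ)/def2-SVP in the gas phase, 1.5 kcal/mol, is smaller than that of partner A, 16.8 kcal/mol. Next comes an electronic interaction energy of -16.7 kcal/mol between the two distorted partners at the transition state at B3LYP-D3(BJ)/def2-SVP in the gas phase.

How high is the climb, then? The calculation finds a barrier that comes to 10.8 kcal/mol in electronic energy above the complex of the two partners at ωB97M-V/def2-TZVP//B3LYP-D3(BJ)/def2-SVP in the gas phase. And where does the step end? It ends with a -54.9 kcal/mol reaction energy in electronic energy between the minima at the two ends of the path at ωB97M-V/def2-TZVP//B3LYP-D3(BJ)/def2-SVP in the gas phase.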